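`CO[C:10]1=[C:3](C)[C@H:8]2[C:7](=O)[O:6][C@@H:5]1[C:9](C(F)(F)F)=[CH:11]2`

A: A methoxy group sits on C10 and a methyl group on C3, the two ends of one double bond. A trifluoromethyl group sits on C9, which is bonded to the bridgehead C5. The other bridgehead, C8, carries the carbonyl carbon C7, and O6 links C7 to C5. The step as drawn is `CO[C:10]1=[C:3](C)[C@H:8]2[C:7](=O)[O:6][C@@H:5]1[C:9](C(F)(F)F)=[CH:11]2>>O=[C:7]=[O:6].CO[c:10]1[cH:5][c:9](C(F)(F)F)[cH:11][cH:8][c:3]1C`.

B: Which bonds break?

A: C8-C7 and C5-O6 break. The bridge leaves as `O=C=O`, and the ring remains as `COc1cc(C(F)(F)F)ccc1C`. The step drawn here, read from left to right, is a retro-Diels-Alder loss of carbon dioxide from the bicyclic adduct of a 2-pyrone and an alkyne.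

B: What would one expect from the structures alone?

A: The forecaster reasoned that the six ring carbons would end up as a benzene ring. It reasoned that carbon dioxide would be a very stable molecule to release. The reaction should therefore run downhill in electronic energy.

B: And the climb to the saddle point?

A: The forecaster expected the methoxy and methyl groups to help the transition state. It reasoned that the trifluoromethyl group would count for little, since the double bond at C9 would merely move.

B: How high is the barrier, then?

A: What follows is electronic energy at ωB97M-V/def2-TZVP on geometries from B3LYP-D3(BJ)/def2-SVP in the gas phase wherever nothing else is named, with each barrier counted from the reactant at its lowest located minimum. The calculation finds a barrier in electronic energy above the reactant at its lowest located minimum at ωB97M-V/def2-TZVP//B3LYP-D3(BJ)/def2-SVP in the gas phase that comes to 19.8 kcal/mol. The blind forecast of 30.0 kcal/mol for the barrier in electronic energy above the reactant at its lowest located minimum at ωB97M-V/def2-TZVP//B3LYP-D3(BJ)/def2-SVP in the gas phase lies 10.2 kcal/mol over the calculated value.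

B: What comes next, zero-point energy?

A: Zero-point energy is the vibrational energy that a molecule keeps in its lowest state. With that term included, the saddle point carries a barrier in electronic energy with zero-point energy above the reactant at its lowest located minimum at ωB97M-V/def2-TZVP//B3LYP-D3(BJ)/def2-SVP in the gas phase that comes to 18.0 kcal/mol.

B: Enthalpy?

A: That count yields a barrier in enthalpy above the reactant at its lowest located minimum at ωB97M-V/def2-TZVP//B3LYP-D3(BJ)/def2-SVP in the gas phase that comes to 18.1 kcal/mol.

B: And free energy?

A: The harmonic treatment yields a barrier in free energy (harmonic, 1 atm) above the reactant at its lowest located minimum at ωB97M-V/def2-TZVP//B3LYP-D3(BJ)/def2-SVP in the gas phase that comes to 17.7 kcal/mol.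

B: What about the low modes?

A: Treated after Grimme, they leave a barrier in free energy (low modes after Grimme, 1 atm) above the reactant at its lowest located minimum at ωB97M-V/def2-TZVP//B3LYP-D3(BJ)/def2-SVP in the gas phase that comes to 17.8 kcal/mol.

B: Now change the standard state.

A: The harmonic treatment then delivers a barrier in free energy (harmonic, 1 M) above the reactant at its lowest located minimum at ωB97M-V/def2-TZVP//B3LYP-D3(BJ)/def2-SVP in the gas phase that comes to 17.7 kcal/mol. The Grimme treatment delivers a barrier in free energy (low modes after Grimme, 1 M) above the reactant at its lowest located minimum at ωB97M-V/def2-TZVP//B3LYP-D3(BJ)/def2-SVP in the gas phase that comes to 17.8 kcal/mol.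

B: From where else can the count start?

A: The minimum at the reactant end of the path is a starting point of its own. Counted from there, the path shows a barrier in electronic energy above the minimum at the reactant end of the path at ωB97M-V/def2-TZVP//B3LYP-D3(BJ)/def2-SVP in the gas phase that comes to 19.8 kcal/mol.

B: Where does the step lead?

A: The path closes with a reaction energy in electronic energy between the minima at the two ends of the path at ωB97M-V/def2-TZVP//B3LYP-D3(BJ)/def2-SVP in the gas phase that comes to -50.4 kcal/mol. Its ends also show a reaction energy in electronic energy between the minima at the two ends of the path at B3LYP-D3(BJ)/def2-SVP in the gas phase that comes to -54.7 kcal/mol. Separate molecules give a reaction energy in electronic energy between the separate, relaxed molecules of the two sides at ωB97M-V/def2-TZVP//B3LYP-D3(BJ)/def2-SVP in the gas phase that comes to -47.2 kcal/mol. The blind forecast of -38.0 kcal/mol for the reaction energy in electronic energy between the separate, relaxed molecules of the two sides at ωB97M-V/def2-TZVP//B3LYP-D3(BJ)/def2-SVP in the gas phase lies 9.2 kcal/mol over the calculated value.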